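Bonds to make between atoms not yet joined in `CC[n:5]1[n:3][c:4](-c2ccc(F)cc2)[o:7][c:2]1=O>>CC[N-:5][N+:3]#[C:4]c1ccc(F)cc1.O=[C:2]=[O:7]`: none. Bonds to break: C4-O7 and N5-C2. The step drawn here, read from left to right, is a loss of carbon dioxide from a 1,3,4-oxadiazol-2(3H)-one to a nitrile imine.

The reactant is a five-membered ring that runs N5, N3, C4, O7, C2 and closes back onto N5. N5 is the substituted ring nitrogen, with an ethyl group on it; N3 has only its two ring neighbours, N5 and C4. C4 stands between N3 and O7 and carries a para-fluorophenyl group. In the drawn ring it has a double bond to N3. O7 is the ring oxygen, joined to C4 and C2. C2 stands between O7 and N5 and carries the exocyclic carbonyl oxygen, the one oxygen in the molecule with no label. The two bonds to break share no atom: C2-O7 separates them on one side of the ring, and the run C4-N3 and N3-N5 on the other.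

Two molecules come out of the ring. In the open chain, C4 now has a triple bond to N3 and the para-fluorophenyl group as its two neighbours. N3 bears a formal positive charge, and N5, left with the ethyl group and N3, bears a formal negative charge. The second molecule is carbon dioxide: C2-O7 rises to a double bond, and C2 now has double bonds to both of its oxygens.

The geometries come from B3LYP-D3(BJ)/def2-SVP; the barriers, electronic energies in the gas phase, count from the reactant at its lowest located minimum. This step's barrier is 54.6 kcal/mol at B3LYP-D3(BJ)/def2-SVP and 51.4 kcal/mol at B3LYP-D3(BJ)/def2-TZVP: it moves by -3.2 kcal/mol. The moves of 111 steps computed alike in its class have the median -2.8 kcal/mol; eight of ten are found in the span from -3.3 kcal/mol to -2.5 kcal/mol: this step lies inside that span. The class's median added to the barrier at B3LYP-D3(BJ)/def2-SVP estimates the barrier at B3LYP-D3(BJ)/def2-TZVP for a next step computed alike, 0.5 kcal/mol being the allowance: eight of ten or more of the counted steps lay inside. Left as they are, this step's two barriers are 3.2 kcal/mol apart; the class's median added gives a sum of 51.8 kcal/mol, 0.4 kcal/mol away: within the allowance. This step is one of the 111 steps counted. This step's barrier is better taken from ωB97M-V/def2-TZVP, which on the same geometries gives 60.2 kcal/mol.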